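Look at the drawing with me: `O=[C:1]=[C:6](Cl)Cl.CC[C:4]#[C:5]C(F)F>>CC[C:4]1=[C:5](C(F)F)[C:6](Cl)(Cl)[C:1]1=O`. Partner A is `O=[C:1]=[C:6](Cl)Cl`, which bears C1 and C6, and partner B is `CC[C:4]#[C:5]C(F)F`, which bears C4 and C5. What sits on the reacting atoms? On partner A, C6 carries two chlorine atoms and C1 carries the oxygen, and these two carbons are doubly bonded to each other. On partner B, C4 carries an ethyl group and C5 carries a difluoromethyl group, and these two carbons share the triple bond.

The step drawn here, read from left to right, is a [2+2] cycloaddition of a ketene with an alkyne to a cyclobutenone.

What has to change? Two bonds form, C6-C5 and C1-C4. C6-C1 drops to a single bond, and C4-C5 drops to a double bond. The product carries a four-membered ring. That leaves you with some open questions. Do the two new bonds grow at one pace, or does one of them run ahead? Which partner gives electrons? How high is the climb, and where does the step end?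

Now go to the transition state. How long are the two new bonds there? The optimised structure has lengths of 2.76 Å for C6-C5 and 1.74 Å for C1-C4 at the transition state. To compare the bonds, the charges are IAO charges and the bond orders are of Wiberg's kind, in the IAO basis, at B3LYP-D3(BJ)/def2-SVP. Which bond has come further? At the transition state, C6-C5 is less advanced than C1-C4, with C6-C5 with a bond order of 0.14 at the transition state and C1-C4 with a bond order of 0.54. In terms of progress, C6-C5 stands at 13% of its change in bond order, and C1-C4 stands at 54% of its change in bond order. Inside the partners you find C6-C1 with a bond order of 1.39 and C4-C5 with a bond order of 2.23. And where does this point lie on the path? The two forming bonds have made 34% of their change in bond order on average, and this is an early transition state.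

Which partner gives electrons, then? Partner B has given up 0.24 e of charge at the transition state, and partner A has taken up 0.24 e of charge at the transition state. Among the frontier orbitals of the two partners, the gap from the HOMO of partner A to the LUMO of partner B at B3LYP-D3(BJ)/def2-SVP, 6.7 eV, is larger than the gap from the HOMO of partner B to the LUMO of partner A at B3LYP-D3(BJ)/def2-SVP, 5.2 eV.

How high is the climb? Unless something else is named, barriers are counted from the complex of the two partners and given in free energy (low modes after Grimme, 1 M), in the gas phase, at ωB97M-V/def2-TZVP//B3LYP-D3(BJ)/def2-SVP. The calculation gives a 25.5 kcal/mol barrier above the complex of the two partners, in free energy (low modes after Grimme, 1 M) at ωB97M-V/def2-TZVP//B3LYP-D3(BJ)/def2-SVP in the gas phase. And where does the step end? The computed path closes with a reaction energy of -46.0 kcal/mol between the minima at the two ends of the path, in free energy (low modes after Grimme, 1 M) at ωB97M-V/def2-TZVP//B3LYP-D3(BJ)/def2-SVP in the gas phase.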